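Let us start with what you can read off the two molecules. The alkene is `O=C[CH:9]=[CH2:8]`: C8 is a terminal methylene carbon, C9 carries one hydrogen, and an aldehyde group sits directly on C9. The other molecule is `C[C:1](=[O:4])[O:10][OH:5]`: C1 bears a methyl group and the carbonyl oxygen O4, and it is joined through O10 to the outer oxygen O5, which holds H5.

What has to happen to reach `O=C[C@@H:9]1[CH2:8][O:5]1` and `C[C:1]([OH:4])=[O:10]`? O5 is handed over to the alkene: C8-O5 forms and C9-O5 forms, so a three-membered ring of C8, C9 and O5 closes in the product. The bond O5-O10 breaks. And the hydrogen? O5-H5 breaks and H5-O4 forms, so H5 ends on the oxygen that was drawn as the carbonyl oxygen. C8-C9 drops to a single bond, O10-C1 rises to a double bond, and C1-O4 drops to a single bond. In the saddle point found for this step, the aldehyde carbonyl group is s-trans to the reacting C8-C9 double bond.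

Now you need an energy, and with it a convention: unless something else is named, an energy here is an electronic energy at B3LYP-D3(BJ)/def2-SVP in the gas phase, and a barrier is counted from the separated molecules. That is also the level at which the saddle point and the minima on both sides were optimised; every other level is a single point on those structures.

How high is the barrier, and how much does the answer depend on the level you name? Take the shifts before the barriers. For the other level with the same basis set, going from B3LYP-D3(BJ)/def2-SVP to PBE0-D3(BJ)/def2-SVP//B3LYP-D3(BJ)/def2-SVP, in electronic energy in the gas phase, raises the barrier, counted from the separated molecules, by 3.1 kcal/mol. For the third level, going from B3LYP-D3(BJ)/def2-SVP to ωB97X-D/def2-TZVP//B3LYP-D3(BJ)/def2-SVP, in electronic energy in the gas phase, raises the barrier, counted from the separated molecules, by 11.8 kcal/mol.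

And the barriers themselves, in that order of levels? In the calculation, keeping the structures of the saddle point and of the minima on both sides as B3LYP-D3(BJ)/def2-SVP gave them, the barrier in electronic energy above the separated molecules in the gas phase is 16.7 kcal/mol at B3LYP-D3(BJ)/def2-SVP, 19.8 kcal/mol at PBE0-D3(BJ)/def2-SVP and 28.5 kcal/mol at ωB97X-D/def2-TZVP.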